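`[CH2:7]=[N+:8]=[N-:2].c1coc([C:3]#[CH:6])n1>>c1coc([C:3]2=[CH:6][CH2:7][N:8]=[N:2]2)n1`

`[CH2:7]=[N+:8]=[N-:2].N#Cc1cccc([C:3]#[CH:6])c1>>N#Cc1cccc([C:3]2=[CH:6][CH2:7][N:8]=[N:2]2)c1`

One class holds both reactions shown: taken from left to right as drawn, either one is a 1,3-dipolar cycloaddition of a diazo compound to an alkyne.

The one change between the two structures is the group on C3: an oxazol-2-yl group in the oxazol-2-yl member, a 3-cyanophenyl group in the 3-cyanophenyl member. On the left of each arrow stand two molecules, diazomethane and a terminal alkyne. In diazomethane, C7 is the methylene end, N8 the central nitrogen with a formal plus charge, and N2 the end nitrogen with a formal minus charge. The alkyne has its triple bond between C3 and C6, and C6 carries a hydrogen. On the right of each arrow stands one molecule, with a five-membered ring made of C3, C6, C7, N8 and N2. Two bonds form: C7-C6 and N2-C3. C7-N8 drops to a single bond, C6-C3 drops to a double bond, and the formal charges on N8 and N2 are gone. In both members the changed group sits directly on C3, an atom whose bonds change, on each side of the arrow. The oxazole ring is joined to C3 through the carbon between its oxygen and nitrogen. The cyano group stands further off, on the benzene ring, meta to the carbon joined to C3.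

Reaction energies are ranked with their signs, the more negative being the lower, and not ranked at 1.0 kcal/mol or less apart; right-hand side less left-hand side, taken between the separate, relaxed molecules of the two sides: that is either member's reaction energy; structures are not part of the comparison: reactants and products are those optimised at B3LYP-D3(BJ)/def2-SVP for both levels; the reaction energies compared are electronic ones, for the gas phase.

At M06-2X/def2-TZVP, -55.7 kcal/mol is computed as the reaction energy of the oxazol-2-yl member, -54.0 kcal/mol as that of the 3-cyanophenyl member; the two differ by 1.7 kcal/mol, with the oxazol-2-yl member the lower.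

The oxazol-2-yl member has a reaction energy of -59.9 kcal/mol at ωB97M-V/def2-TZVP, the 3-cyanophenyl member one of -58.3 kcal/mol: a difference of 1.6 kcal/mol, and the oxazol-2-yl member lies lower.

On paper, the 3-cyanophenyl member's reaction forwards and the oxazol-2-yl member's backwards add up to an exchange, whose energy is the 3-cyanophenyl member's reaction energy less the oxazol-2-yl member's.

On going from M06-2X/def2-TZVP to ωB97M-V/def2-TZVP the reaction energy of the oxazol-2-yl member shifts by -4.2 kcal/mol, the one of the 3-cyanophenyl member by -4.3 kcal/mol; that takes the difference from +1.7 kcal/mol to +1.6 kcal/mol: a change of 0.1 kcal/mol.

From 491 reactions of this class 566 pairs were formed and counted: signs aside, the median is 5.2 kcal/mol for a reaction energy's shift and 0.4 kcal/mol for a difference's change, and 0.7 kcal/mol bounds the change in eight pairs out of ten; of 446 pairs with a lower member at M06-2X/def2-TZVP, that member is still the lower at ωB97M-V/def2-TZVP in 436, the other one in none, and the call is too close in 10; this pair is one of the pairs counted for the class.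

On a further pair from this class, the difference at M06-2X/def2-TZVP is kept as the estimate at ωB97M-V/def2-TZVP, with 0.7 kcal/mol either way covering eight cases out of ten; the lower member stays the lower in 436 of 446 pairs that can be ranked; one reaction energy alone shifts by 5.2 kcal/mol in the median, at least double the 0.4 kcal/mol of a difference; the accuracy of either level is not what these counts test.

In this pair the difference changes by 0.1 kcal/mol, within the rule's 0.7 kcal/mol; the ranking is the same both times: the oxazol-2-yl member lies lower at M06-2X/def2-TZVP and at ωB97M-V/def2-TZVP.

How often such an estimate holds was counted on some computed cases of the class; for further cases it may hold less often.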